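`NC(=O)[C:4](=O)[C:5](=[O:2])[NH:9]N`

Which groups sit on the reacting atoms? C4 and C5 are neighbouring carbonyl carbons, and with the carbon of a primary amide group they make a row of three carbonyl carbons. C4 stands in the middle of that row. It bears its own oxygen and is bonded to the amide carbon on one side and to C5 on the other. C5 stands at the end of the row, with O2 as its carbonyl oxygen and N9 as its nitrogen. N9 bears one hydrogen and an amino group, and C5 with N9 forms a hydrazide group.

What does the step make of this one molecule? As drawn, the reaction is `NC(=O)[C:4](=O)[C:5](=[O:2])[NH:9]N>>[O+:2]#[C-:5].NC(=O)[C:4](=O)[NH:9]N`.

Its class: steps of two public data sets, computed anew, in which bonds between the same elements form, break and change their order in the same pattern.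

Which bonds change? Two bonds break, and both are bonds to C5: C5-C4 and N9-C5. One bond forms, N9-C4, between two atoms that are both bonded to C5 in the reactant. C5-O2 is drawn as a double bond in the reactant and rises to a triple bond in the product.

What shape do the reacting atoms take on the way? At the saddle point, three of the four labelled atoms form a ring, and a bond that changes lies outside it.

What is new in the products? One is carbon monoxide, `[C-:5]#[O+:2]`, made of C5 and O2 alone, with a negative formal charge drawn on C5 and a positive one on O2. The other is `N[NH:9][C:4](=O)C(N)=O`, in which N9 now bears C4, so that C4 is the hydrazide carbon, next to the amide carbonyl.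

Counted from the minimum at the reactant end of the path: electronic energies, gas phase, geometries from B3LYP-D3(BJ)/def2-SVP throughout. This step's barrier reads 55.7 kcal/mol at B3LYP/def2-SVP and 55.1 kcal/mol at B3LYP-D3(BJ)/def2-SVP, a move by -0.6 kcal/mol. Among the 58 steps of its class computed alike the median move is -0.6 kcal/mol; between -1.3 kcal/mol and -0.1 kcal/mol lie eight of ten: this step lies inside that span. In eight of ten or more of these steps the class's median, added to the barrier at B3LYP/def2-SVP, gave the barrier at B3LYP-D3(BJ)/def2-SVP to within 0.7 kcal/mol: on a next step of the class computed alike allow for that much. For this step the sum is 55.1 kcal/mol and the barrier at B3LYP-D3(BJ)/def2-SVP 55.1 kcal/mol: 0.0 kcal/mol apart, within the allowance; without the median added the miss is 0.6 kcal/mol; this step is itself among the 58 steps counted.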